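`C1CC[C:5](=[CH2:2])[C:6](=[CH2:4])C1.C[C:9](C)=[S:8]`

The hydrocarbon has a ring of six carbons. Two neighbouring ring atoms, C5 and C6, each carry a methylene end: C2 sits on C5 and C4 sits on C6. In the partner, C9 carries two methyl groups and a double bond to S8. The reaction as drawn is `C1CC[C:5](=[CH2:2])[C:6](=[CH2:4])C1.C[C:9](C)=[S:8]>>C[C:9]1(C)[CH2:4][C:6]2=[C:5](CCCC2)[CH2:2][S:8]1`.

C4-C9 and C2-S8 form, so a new ring closes. C6-C5 rises to a double bond, while C4-C6, C5-C2 and C9-S8 each drop to a single bond. The step drawn here, read from left to right, is a hetero-Diels-Alder reaction of a diene with a thiocarbonyl compound.

How high is the barrier to this change, and what does one number for it mean? Here, unless something else is named, barriers are counted from the separated molecules and given in electronic energy, in the gas phase, at ωB97M-V/def2-TZVP//B3LYP-D3(BJ)/def2-SVP. For this saddle point the calculation gives a barrier of 12.9 kcal/mol in electronic energy above the separated molecules at ωB97M-V/def2-TZVP//B3LYP-D3(BJ)/def2-SVP in the gas phase.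

What becomes of that figure when the kind of energy changes? Zero-point energy comes in first, with a barrier of 14.6 kcal/mol in electronic energy with zero-point energy above the separated molecules at ωB97M-V/def2-TZVP//B3LYP-D3(BJ)/def2-SVP in the gas phase. The enthalpy of activation is the difference in heat content, at constant pressure, between the saddle point and the starting molecules. For this step the enthalpy count comes out as a barrier of 13.9 kcal/mol in enthalpy above the separated molecules at ωB97M-V/def2-TZVP//B3LYP-D3(BJ)/def2-SVP in the gas phase. The free-energy count stands at a barrier of 27.3 kcal/mol in free energy (harmonic, 1 atm) above the separated molecules at ωB97M-V/def2-TZVP//B3LYP-D3(BJ)/def2-SVP in the gas phase. With the Grimme treatment of low modes, the step shows a barrier of 27.8 kcal/mol in free energy (low modes after Grimme, 1 atm) above the separated molecules at ωB97M-V/def2-TZVP//B3LYP-D3(BJ)/def2-SVP in the gas phase.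

And the standard state? The harmonic treatment then comes to a barrier of 25.4 kcal/mol in free energy (harmonic, 1 M) above the separated molecules at ωB97M-V/def2-TZVP//B3LYP-D3(BJ)/def2-SVP in the gas phase. The Grimme treatment comes to a barrier of 25.9 kcal/mol in free energy (low modes after Grimme, 1 M) above the separated molecules at ωB97M-V/def2-TZVP//B3LYP-D3(BJ)/def2-SVP in the gas phase.

From where is the count taken? Every barrier so far begins at the separated molecules. The two partners also form a complex, the minimum at the reactant end of the path, and from there the step has a barrier of 17.4 kcal/mol in electronic energy above the complex of the two partners at ωB97M-V/def2-TZVP//B3LYP-D3(BJ)/def2-SVP in the gas phase. The free-energy count from the complex stands at a barrier of 21.7 kcal/mol in free energy (harmonic, 1 atm) above the complex of the two partners at ωB97M-V/def2-TZVP//B3LYP-D3(BJ)/def2-SVP in the gas phase. Counted from the complex of the two partners the barrier in electronic energy at B3LYP-D3(BJ)/def2-SVP in the gas phase is 6.3 kcal/mol higher than counted from the separated molecules. Keep basis-set superposition in mind: with a double-zeta basis, partners that sit close use each other's basis functions, so the complex and the saddle point both come out a few kcal/mol too low relative to the separated molecules.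

Where does the step lead? The path ends at the new ring, `CC1(C)CC2=C(CCCC2)CS1`.

The step has a reaction energy of -33.2 kcal/mol in electronic energy between the minima at the two ends of the path at B3LYP-D3(BJ)/def2-SVP in the gas phase.

The calculation also finds a reaction energy of -36.1 kcal/mol in electronic energy between the minima at the two ends of the path at ωB97M-V/def2-TZVP//B3LYP-D3(BJ)/def2-SVP in the gas phase.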